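`Cl[C:3]#[N+:8][O-:5].COC(=O)c1cccc(/[CH:7]=[N:6]/C)c1`

Both reactions use the same imine, `C/[N:6]=[CH:7]/c1cccc(C(=O)OC)c1`, and in both its N6-C7 double bond meets the three-atom chain of C3, N8 and O5 in the partner. The ester group on the benzene ring is a bystander in the drawing, and in both reactions the same two bonds form, C3-N6 and O5-C7, closing a ring of five atoms. Here is the chloro member as drawn: `Cl[C:3]#[N+:8][O-:5].COC(=O)c1cccc(/[CH:7]=[N:6]/C)c1>>COC(=O)c1cccc([C@H:7]2[O:5][N:8]=[C:3](Cl)[N:6]2C)c1`. The one change is the halogen on C3: chlorine in `[O-:5][N+:8]#[C:3]Cl`, bromine in `[O-:5][N+:8]#[C:3]Br`. That halogen is bonded directly to C3, C3 is one end of the new bond C3-N6, and the halogen stays on C3 in the product.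

What has to be known? How high is the barrier in each member? Does the swap show at C3 alone, or also at the other end of the chain? Where does each reaction end?

The barrier comes first, and it needs a convention: unless the sentence names something else, read every energy as electronic energy at ωB97M-V/def2-TZVP on geometries from B3LYP-D3(BJ)/def2-SVP in the gas phase and every barrier as measured from the separated molecules. In the calculation, going from the chloro member to the bromo member raises the barrier in electronic energy above the separated molecules at ωB97M-V/def2-TZVP//B3LYP-D3(BJ)/def2-SVP in the gas phase by 1.5 kcal/mol, from 6.7 kcal/mol to 8.2 kcal/mol.

A barrier is one number for a whole step. What has to be known next is what each transition state looks like. The charges are IAO charges and the bond orders are of Wiberg's kind, in the IAO basis, at B3LYP-D3(BJ)/def2-SVP. Where on the path do the two saddle points lie? Here the answer is plain: the transition state is early in both members.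

The bond to ask about now is C3-N6, which closes onto the atom that carries the halogen. What does that atom look like in each member? At C3 itself, the charge on C3 at the transition state of the chloro member, -0.03 e, is more positive than that at the transition state of the bromo member, -0.09 e.

Then comes the other new bond, O5-C7, between the oxygen end of the partner and the ring-bearing carbon of the imine. How much have the two bonds changed in each member, how evenly, and what do the remaining reacting atoms carry? The two members are about the same in the mean share of their change in bond order that the two forming bonds have made, the charge on O5, the charge on N6, the charge on C7 and the synchronicity, all at the transition state.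

Where does the step end? Each product holds its halogen on C3 of the new ring, with C3-N8 drawn double. For the two products, the reaction energy in electronic energy between the separate, relaxed molecules of the two sides at ωB97M-V/def2-TZVP//B3LYP-D3(BJ)/def2-SVP in the gas phase for the chloro member, -53.4 kcal/mol, is lower than that for the bromo member, -50.2 kcal/mol.

How far does the effect hang on the level? A second pair of barriers stands beside the first. The barrier in electronic energy above the separated molecules at B3LYP-D3(BJ)/def2-SVP in the gas phase for the bromo member, 3.6 kcal/mol, is higher than that for the chloro member, 2.0 kcal/mol.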